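The six-membered lactam `O=C1CC=CCN1` opens to the chain isocyanate `C=CCCN=C=O` by the step `O=[C:9]1[NH:8]C[CH:2]=[CH:5][CH2:1]1>>O=[C:9]=[N:8]C[CH2:2][CH:5]=[CH2:1]`. Unless something else is named, an energy here is an electronic energy at ωB97X-D3/def2-TZVP in the gas phase, and a barrier is counted from the reactant as the data set optimised it. The energies at ωB97X-D3/def2-TZVP are those of the data set of Grambow, Pattanaik and Green; the set checked that the motion of the imaginary mode fits the bonds that change and reports no path followed down from the saddle point; bond orders, charges and any energy named at B3LYP-D3(BJ)/def2-SVP are ours, on the data set's geometries. How high is the barrier of this step, and which of the bonds C2-H8 and C9-C1 is further along at the transition state?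

The solution begins with the drawn structures. In the reactant, N8 carries H8 and is bonded to the carbonyl carbon C9, which is bonded to the methylene carbon C1. C1 is bonded to C5, and C5 is joined to C2 by the ring double bond. In the product, the former H8 stands on C2, the double bond lies between C1 and C5, and C9 belongs to an isocyanate group at the end of an open chain. Three bonds therefore form or break: C2-H8 forms, N8-H8 breaks, C9-C1 breaks. Beside them, C5-C2 drops to a single bond, C1-C5 rises to a double bond and C9-N8 rises to a double bond. The atoms H8, N8, C9, C1, C5 and C2 close a ring of six reacting atoms at the transition state.

Where does H8 stand at the saddle point, and what is the length of the carbon-carbon bond that breaks? For reference, the calculation gives N8-H8 at 1.01 Å in the reactant as the data set optimised it and C9-C1 at 1.51 Å. At the saddle point it gives C2-H8 at 1.29 Å and N8-H8 at 1.64 Å and C9-C1 at 1.65 Å at the transition state.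

How far has each bond come? By bond order is meant the Wiberg bond order in the IAO basis, by charge the IAO charge, at B3LYP-D3(BJ)/def2-SVP on the data set's geometries. On the hydrogen's two bonds: C2-H8 has made 53% of its change in bond order at the transition state, and N8-H8 has made 74% of its change in bond order. For the ring bond, C9-C1 has made 22% of its change in bond order. On the comparison that the problem asks for, at the transition state, C2-H8 is further along than C9-C1. The breaking pair compares likewise: the bond order of C9-C1 at the transition state, 0.75, is larger than that of N8-H8, 0.23. What of the three bonds that change only in order? The calculation gives a bond order of 1.37 for C9-N8 at the transition state, a bond order of 1.21 for C1-C5 and a bond order of 1.36 for C5-C2.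

Where does the saddle point lie overall? The calculation finds that on average the three forming and breaking bonds stand at 50% of their change in bond order, and the transition state is central.

What remains is the energy. For the ring opening the calculation gives a barrier of 91.6 kcal/mol in electronic energy at ωB97X-D3/def2-TZVP in the gas phase (above the reactant as the data set optimised it). Between the lactam and the isocyanate it gives a reaction energy of 16.4 kcal/mol in electronic energy at ωB97X-D3/def2-TZVP in the gas phase (between the two sides as the data set optimised them). For the ring closure back to the lactam it gives a 75.3 kcal/mol reverse barrier in electronic energy at ωB97X-D3/def2-TZVP in the gas phase (above the product as the data set optimised it).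

The answer: a barrier of 91.6 kcal/mol in electronic energy at ωB97X-D3/def2-TZVP in the gas phase (above the reactant as the data set optimised it); C2-H8 further along than C9-C1 at the transition state.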